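Read as drawn, `C[C:2]1=[N+:9]([O-:3])CCC1` is a five-membered cyclic nitrone. Its carbon C2 carries a methyl group and a ring methylene, and it is doubly bonded to N9, which bears O3; the formal charges stand as plus on N9 and minus on O3. The partner `C[C:6]#[C:5]CC#N` is an internal alkyne. Its carbon C6 carries a methyl group, and its carbon C5 carries a cyanomethyl group, with the cyano group one carbon removed from the triple bond. Neither alkyne carbon bears a hydrogen.

The two ends of the nitrone, C2 and O3, can meet the alkyne in two orientations. On path 2, drawn as `C[C:2]1=[N+:9]([O-:3])CCC1.C[C:6]#[C:5]CC#N>>C[C@:2]12CCC[N:9]1[O:3][C:6](C)=[C:5]2CC#N`, C2-C5 and O3-C6 form. On path 1, drawn as `C[C:2]1=[N+:9]([O-:3])CCC1.C[C:6]#[C:5]CC#N>>C[C@@:2]12CCC[N:9]1[O:3][C:5](CC#N)=[C:6]2C`, C2-C6 and O3-C5 form. In both, C2-N9 drops to a single bond and the triple bond ends as a double bond. A new ring closes through C2, N9, O3 and the two alkyne carbons, fused to the existing ring at C2 and N9. The products are `C[C:6]1=[C:5](CC#N)[C@@:2]2(C)CCC[N:9]2[O:3]1` for path 2 and `C[C:6]1=[C:5](CC#N)[O:3][N:9]2CCC[C@@:2]12C` for path 1. They differ in the group on the carbon bonded to O3: the methyl group on path 2, the cyanomethyl group on path 1. In both, C2 ends with four neighbours, none of them hydrogen.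

From these structures the forecaster reasoned that C2 would become a fully substituted centre on either path and would therefore approach the methyl-bearing C6 more readily than C5. The forecaster argued that the cyanomethyl arm on C5 would reach toward the nitrone ring and its methyl group on path 2. The forecaster reasoned that the cyano group would pull electron density from the nearer carbon C5 and that the nucleophilic O3 would favour that carbon, but this polarity is probably mistaken, since a cyanomethyl group tends to leave the farther carbon, C6, the more electron-poor. On both counts the forecaster expected that path 1 would have the lower barrier.

Unless the sentence names something else, read every energy as electronic energy at ωB97M-V/def2-TZVP on geometries from B3LYP-D3(BJ)/def2-SVP in the gas phase and every barrier as measured from the separated molecules. The blind forecast that path 1 would have the lower barrier does not hold: the barrier in electronic energy above the separated molecules at ωB97M-V/def2-TZVP//B3LYP-D3(BJ)/def2-SVP in the gas phase on path 1, 12.9 kcal/mol, and that on path 2, 12.3 kcal/mol, are about the same.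

As a single gap, the barrier in electronic energy above the separated molecules at ωB97M-V/def2-TZVP//B3LYP-D3(BJ)/def2-SVP in the gas phase of path 2 and that of path 1 lie 0.6 kcal/mol apart, which counts as about the same. Path 2 and path 1 lie too close to name a winner.

The discussion now passes from the heights to the structures at the two saddle points. By bond order is meant the Wiberg bond order in the IAO basis, by charge the IAO charge, at B3LYP-D3(BJ)/def2-SVP. Both saddle points hold a ring of five reacting atoms, and the transition state is early in both paths. Within path 2, at the transition state of path 2, C2-C5 and O3-C6 are about equally far along. Across the two paths, the two paths are about the same in the mean share of their change in bond order that the two forming bonds have made, the charge on C2, the charge on O3 and the synchronicity, all at the transition state.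

The charges on the alkyne carbons come next, each taken at the carbon that meets the same end of the nitrone. For the alkyne carbon bonding to C2, the calculation has -0.16 e on C5 at the transition state of path 2, beside -0.11 e on C6 at the transition state of path 1. For the alkyne carbon bonding to O3, the optimised structures show 0.04 e on C6 at the transition state of path 2, beside 0.00 e on C5 at the transition state of path 1.

Now the two products. The reaction energy in electronic energy between the separate, relaxed molecules of the two sides at ωB97M-V/def2-TZVP//B3LYP-D3(BJ)/def2-SVP in the gas phase on path 2, -50.2 kcal/mol, is lower than that on path 1, -48.0 kcal/mol.

One further pair of barriers remains for the reader to set beside the first. The barrier in electronic energy above the separated molecules at B3LYP-D3(BJ)/def2-SVP in the gas phase on path 1, 8.5 kcal/mol, and that on path 2, 7.6 kcal/mol, are about the same.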